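On the board we have `C(N)(=NC(c1c(N)nc(N2CCN(C)CC2)[c:1]([Cl:5])n1)=O)N.[c:4]1(ccccc1)[O-:9]>>C1N(C)CCN(c2nc(c(n[c:1]2[O:9][c:4]2ccccc2)C(=O)N=C(N)N)N)C1.[Cl-:5]`. The forecaster reasoned that the ring nitrogen beside C1 would activate that carbon toward O9 of the phenoxide. The step is an attack by an anion at a halogen-bearing aromatic carbon. Two changes can be read off the drawing: C1-O9 forms and C1-Cl5 breaks. In the phenoxide O9 sits on C4, and in the substrate Cl5 sits on C1.

The forecaster mistakenly judged that the second ring nitrogen and the acylguanidine carbonyl group could also accept some of the incoming negative charge; both are meta to C1 and can stabilise that charge only inductively. It argued that the amino group and the piperazine nitrogen would work against this as donors. The forecaster thought of phenoxide as a delocalised, rather soft and weakly basic oxygen nucleophile. It assumed that chloride would be a good leaving group. The forecaster expected the bare anion to be strongly bound to the substrate through weak contacts with the guanidine and amino hydrogens. Part of that binding should be lost as O9 moves to C1. The forecaster concluded that this loss and the deactivated ring would together fix the free energy barrier, and it guessed a value. The forecaster expected C1-O9 to be substantially formed at the saddle point but clearly above its final length. It reasoned that the poor ring would need chloride to begin departing early to relieve the charge build-up, so C1-Cl5 should be clearly stretched.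

Now we turn to the calculation. Both energies and geometries are those of a neural network potential named OrbMol v2. The zero is the complex of both partners, with gas-phase free energy (298 K and 1 atm, low modes treated after Grimme).

We take the barrier next. The calculation returns a 24.9 kcal/mol barrier. The blind guess of 24.0 kcal/mol for the barrier lies 0.9 kcal/mol under the calculated value. For the step as a whole we write a -16.1 kcal/mol reaction energy, from start to end of the path, where the products remain together as one complex. The barrier starts from a single conformer and arrangement of the partners, and a lower one may exist.

Next we look at the saddle point itself. GFN2-xTB gave both the charges and the Wiberg bond orders. It carries C1-O9 with a bond order of 0.53 at the transition state and C1-Cl5 with a bond order of 0.74, along with C4-O9 with a bond order of 1.19.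

For the new bond we set a C1-O9 distance of 1.37 Å at the path's end beside a C1-O9 separation of 1.73 Å at the saddle point. The forecast of 1.83 Å for C1-O9 is 0.10 Å longer than the calculated value. On the side of the chloride, the board carries a C1-Cl5 separation of 1.74 Å at the path's start and a C1-Cl5 distance of 1.90 Å at the transition state. The guess of 2.08 Å for C1-Cl5 is 0.18 Å longer than the calculated value. The potential approximates ωB97M-V/def2-TZVPD. A fit to DFT on similar steps lowered the energy of the saddle point by three tenths of a kcal/mol.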